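`O=C1C[C@@H]([C@@H]2CCC[C:8]2=[O:3])C(=O)N1c1ccccc1.[FeH2:5]<-1<-2(<-[C-]#[O+])<-[P:4](C(C)C)(CC[NH:6]1CC[P:2]2(C(C)C)C(C)C)C(C)C`

The phenyl group on the imide nitrogen, the ring carbons around C8, the isopropyl groups on P2 and P4, the carbon monoxide on Fe5 and the hydride H5a all come through this catalytic step untouched.

`O=C1C[C@@H]([C@@H]2CCC[C:8]2=[O:3])C(=O)N1c1ccccc1.[FeH2:5]<-1<-2(<-[C-]#[O+])<-[P:4](C(C)C)(CC[NH:6]1CC[P:2]2(C(C)C)C(C)C)C(C)C>>[FeH+:5]<-1<-2(<-[P:2](C(C)C)(CC[NH:6]1CC[P:4]2(C(C)C)C(C)C)C(C)C)<-[C-]#[O+].O=C1C[C@@H]([C@@H]2CCC[C@@H:8]2[O-:3])C(=O)N1c1ccccc1`

The step is the shift of a hydride from a pincer complex of iron to a carbonyl group, as far as the ion pair. As the drawing has it, C8-H5b forms while Fe5-H5b breaks. Both energies and geometries were computed with a neural network potential, OrbMol v2. In the drawing an arrow marks a bond for which the ligand gives both electrons. In the starting complex Fe5 bears carbon monoxide and an amine pincer with two diisopropylphosphino arms, and it carries H5a and H5b as well. The pincer nitrogen N6 carries H6. At the start the two molecules form one complex. All three points were computed with paired spins, as a singlet.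

The forecaster had the structures, the type of step, the method and a remark on the start, but no number. It read H5a and H5b as sitting opposite each other on Fe5, each weakening the other's hold on iron, and it took H5b as unusually hydridic, helped away by the electron-rich phosphine arms. Carbon monoxide seemed to offset part of that push while steadying the cationic iron left behind. It placed H6 in a hydrogen bond to O3 from the start, tightening as O3 gained negative charge, and it kept H6 on N6 throughout, ending in a tight ion pair instead of separated ions. The forecaster judged that pulling charges apart in the gas phase was costly with nothing around to shield them, which made the step uphill, though it reasoned that the hydrogen bond, the contact of O3 with cationic iron and the strong donor H5a won back much of the cost. C8 seemed only moderately electrophilic, a ring ketone carbon beside a carbon bearing the bulky imide ring, with the isopropyl groups adding some crowding and the electron-withdrawing imide helping a little. An uphill step pointed to a saddle point late in energy, with the ion pair only a short way below it, yet the forecaster still pictured the hydrogen well stretched between the two centres, as in other hydride transfers of this kind.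

Now the calculation. OrbMol v2 aims to copy ωB97M-V/def2-TZVPD; a small network taught at that level on like steps corrected the electronic energies. The electronic energies contain no zero-point energy, and a hydrogen moves in this step. Barriers are counted from the starting minimum, in gas-phase electronic energy. The step faces a barrier that comes to 12.7 kcal/mol. One arrangement and conformer of the partners was followed, and a lower one is not ruled out. The end lies 8.1 kcal/mol above the start, leaving 4.6 kcal/mol for the reverse step. For the barrier the guess stood at 14.0 kcal/mol, 1.3 kcal/mol too high. On end minus start the forecaster said 9.0 kcal/mol, which is 0.9 kcal/mol too high.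

C8-H5b comes to 1.62 Å at the top of the barrier, and Fe5-H5b reads 1.65 Å at the top of the barrier. On C8-H5b at the transition state the forecaster offered 1.55 Å, which is 0.07 Å too short. On Fe5-H5b in the transition state the forecaster offered 1.70 Å, which is 0.05 Å too long. At the top of the barrier O3···H6 measures 1.82 Å, and N6-H6 reads 1.03 Å at the top of the barrier. O3-C8 is 1.25 Å at the top of the barrier, and Fe5-H5a measures 1.54 Å at the top of the barrier. At the top of the barrier Fe5-N6 measures 2.07 Å. Fe5-P2 is 2.21 Å at the top of the barrier, and Fe5-P4 is 2.21 Å at the top of the barrier. Bond lengths at the start and the end are left out, as too few were checked. At the end H6 is still on N6 and holds O3, and the two ions lie together as a pair. The drawing leaves it out, but at the end H5b is still held by Fe5 as well.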